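`C[C@@:3]12[CH:10]=[CH:6][C@@H:1]([O:11][C:5]1=O)[CH:7]=[C:9]2C(F)(F)F>>C[c:3]1[cH:10][cH:6][cH:1][cH:7][c:9]1C(F)(F)F.O=[C:5]=[O:11]`

`CS[C:9]1=[CH:7][C@H:1]2[CH:6]=[CH:10][C@:3]1(C)[C:5](=O)[O:11]2>>CS[c:9]1[c:3](C)[cH:10][cH:6][cH:1][cH:7]1.O=[C:5]=[O:11]`

Each of the two reactions drawn here, read from left to right, is a retro-Diels-Alder loss of carbon dioxide from the bicyclic adduct of a 2-pyrone and an alkyne.

What stays the same in the trifluoromethyl member and the methylthio member is the skeleton: a six-membered carbon ring, C3, C10, C6, C1, C7 and C9, with double bonds at C10-C6 and C9-C7, spanned across its opposite corners, C3 and C1, by a two-atom ester bridge. The bridge runs from C3 through the carbonyl carbon C5 to the oxygen O11 and on to C1. C3 also carries a methyl group, and C1 a hydrogen. In both reactions two bonds break, C3-C5 and C1-O11, and no bond forms between atoms that were apart. O11-C5 rises to a double bond, and C5 leaves with its two oxygens as carbon dioxide. The one change is the group on C9: a trifluoromethyl group in the trifluoromethyl member, and a methylthio group, attached through sulfur, in the methylthio member. C9 stands outside the two breaking bonds and is bonded directly to C3, which loses its bond to C5. The other product is the carbon ring as a benzene ring, with the methyl group on C3 and the changed group on the neighbouring C9.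

Each structure is the one optimised at B3LYP-D3(BJ)/def2-SVP, whatever the level of its energy; no lower barrier is named where the two lie within 1.0 kcal/mol; either member's barrier starts from the reactant at its lowest located minimum; every barrier below is an electronic energy in the gas phase.

The barriers at B3LYP-D3(BJ)/def2-SVP are 14.9 kcal/mol for the trifluoromethyl member and 13.1 kcal/mol for the methylthio member, a gap of 1.8 kcal/mol with the methylthio member as the lower.

The trifluoromethyl member's barrier stands at 20.1 kcal/mol and the methylthio member's at 18.3 kcal/mol at ωB97M-V/def2-TZVP; the methylthio member's is the lower by 1.8 kcal/mol.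

Between B3LYP-D3(BJ)/def2-SVP and ωB97M-V/def2-TZVP the two barriers move by +5.2 kcal/mol (the trifluoromethyl member) and +5.2 kcal/mol (the methylthio member); the gap, the methylthio member's barrier less the trifluoromethyl member's, stays at -1.8 kcal/mol: unchanged to the tenth.

Taking the counted pairs of the class together, 329 pairs of 247 reactions, the same change of level moves a barrier by 4.9 kcal/mol in the median and a pair's gap by 0.2 kcal/mol, sizes without sign; eight of ten gaps move by 0.4 kcal/mol or less; of the 129 pairs whose gap is called at B3LYP-D3(BJ)/def2-SVP, the order at ωB97M-V/def2-TZVP is the same in 118, the reverse in none and too close to call in 11; this pair is one of those counted.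

For a further pair of this class, carry the gap over from B3LYP-D3(BJ)/def2-SVP to ωB97M-V/def2-TZVP unchanged and allow 0.4 kcal/mol, which covers eight cases of ten; a barrier by itself moves by 4.9 kcal/mol in the median, at least twice as far as a gap (0.2 kcal/mol); the 0.4 kcal/mol comes from the spread of the gaps' moves and says nothing of the error of either level.

Worked on this pair: a move of 0.0 kcal/mol, within the allowance of 0.4 kcal/mol; the methylthio member has the lower barrier at B3LYP-D3(BJ)/def2-SVP and at ωB97M-V/def2-TZVP alike: the order holds.

How often such an estimate holds was counted on some computed cases of the class; for further cases it may hold less often.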